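Bonds to break in `C[C@@:8]1(c2ccc(Br)cc2)[CH2:1][C:5](=O)[O:9]1>>C[C:8](c1ccc(Br)cc1)=[CH2:1].O=[C:5]=[O:9]`: C1-C5 breaks and C8-O9 breaks.

The step drawn here, read from left to right, is a loss of carbon dioxide from a beta-lactone ([2+2] cycloreversion to an alkene).

Notes on the structures, so I can rebuild this later from the drawing alone. The reactant, `C[C@@:8]1(c2ccc(Br)cc2)[CH2:1][C:5](=O)[O:9]1`, is a cyclic ester, and its lactone ring has four members. Going round that ring: C8 is joined to C1, C1 to C5, C5 to O9, and O9 back to C8. One molecule goes in and two come out: the alkene `C=C(C)c1ccc(Br)cc1` and carbon dioxide, `O=C=O`. Every atom of the reactant ends up in one of these two products, and nothing comes in from outside.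

Now what each reacting atom carries. C8 is the fully substituted ring carbon: besides C1 and O9 it bears a methyl group and a para-bromophenyl group, so the benzene ring is attached directly to a reacting atom, and the bromine is on the ring carbon para to that attachment. C8 is a stereocentre in the reactant, and it is no longer one in the alkene. C1 is a plain methylene, with two hydrogens and no other substituent. C5 is the carbonyl carbon of the lactone, bearing the exocyclic oxygen. O9 is the ring oxygen, bonded to C5 and C8 and carrying nothing else.

Bookkeeping for the bonds. C1-C5 and C8-O9 are opposite sides of the ring and share no atom. Two bonds break, and none forms between atoms that start out unbonded. The other two ring bonds survive and change order. C1-C8 rises to a double bond, which gives the alkene, with the methylene end at C1 and the methyl and para-bromophenyl groups on C8. O9-C5 rises to a double bond, so C5 leaves as the central carbon of carbon dioxide, with O9 and the exocyclic oxygen on either side.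

A bond's progress is the share made of its change in Wiberg bond order from end to end of the path; the energies, electronic, in the gas phase, at B3LYP-D3(BJ)/def2-SVP, count from the minimum at the reactant end of the path.

This step's barrier is 30.7 kcal/mol and its reaction energy -14.3 kcal/mol.

The saddle point in numbers: C1-C5 1.70 Å (bond order 0.67) and C8-O9 2.28 Å (bond order 0.14).

At the saddle point the two breaking bonds have come 57% of their way on the mean; its class, 142 steps computed alike, has a median of 59%, with eight of ten from 57% to 60%: this step lies at the lower edge of that span, within a point of its end.

These steps split at their median reaction energy, -14.7 kcal/mol: the more downhill half has its saddle points at a median of 59%, the other half at 59%: within a point of each other: in this class the two halves do not part; this step is of the less downhill half.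

Three classes, computed alike and ordered by their median reaction energies, each with that median and, behind it, the median of how far the bonds have come at its saddle points: a Curtius rearrangement, 165 steps: -47.7 kcal/mol, 35%; this step's class, 142 steps: -14.7 kcal/mol, 59%; a loss of carbon monoxide from a pyrrole-2,3-dione to an imidoylketene, 49 steps: +39.7 kcal/mol, 75%.

Of every 100 steps of this step's class 0 have the bond in C1-C5's place further along at the saddle point, 98 the one in C8-O9's place, and in 2 the two are level or no call can be made; in this step C8-O9 is the further along.

In this step's class the bonds have come within 2 points of the class's median in eight of ten or more of the steps: so much to allow for on a next step of the class. At the more reliable ωB97M-V/def2-TZVP the median reaction energy for the Curtius rearrangement would be about -56 kcal/mol in place of -47.7 kcal/mol. At ωB97M-V/def2-TZVP the median reaction energy for the loss of carbon monoxide from a pyrrole-2,3-dione to an imidoylketene would be about +31 kcal/mol in place of +39.7 kcal/mol.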